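A: What does this step do to its atoms, and where does it stand among the other steps of its class?

B: Begin with the drawing and with the groups at the reacting atoms: `CC(=O)[C:8]#[N+:3][O-:6].CO[C@H](C)[CH:5]=[O:4]>>CO[C@H](C)[C@H:5]1[O:6][N:3]=[C:8](C(C)=O)[O:4]1`. As drawn, from left to right, this step is a 1,3-dipolar cycloaddition of a nitrile oxide to a carbonyl group. Two molecules stand on the left. The nitrile oxide has an acetyl group on C8, and C8 is triple-bonded to N3, which bears the formal positive charge, while O6 on N3 bears the negative one. The other molecule is an aldehyde: C5 carries one hydrogen and a double bond to O4, and its remaining neighbour is a stereocentre bearing a methoxy group and a methyl group. One molecule stands on the right, a ring of five atoms that runs C5, O6, N3, C8, O4 and back to C5. Two bonds are new there: C8-O4 forms, and O6-C5 forms. O4-C5 drops to a single bond. C8-N3 is drawn double on this side, and the formal charges are gone. C5 is drawn as a stereocentre here.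

Each reaction energy is taken between the separate, relaxed molecules of the two sides; the energies are electronic, in the gas phase; the geometries come from B3LYP-D3(BJ)/def2-SVP and stay the same at both levels. The reaction energy of this step is -41.2 kcal/mol at M06-2X/def2-TZVP, -42.7 kcal/mol at ωB97M-V/def2-TZVP, a shift of -1.5 kcal/mol. In this class, with 73 steps counted, shifts run from -2.7 kcal/mol to -1.2 kcal/mol in eight cases of ten, with a median of -2.1 kcal/mol; this step, one of those counted, lies inside that span. As to a further step of the class, the estimate of the reaction energy at ωB97M-V/def2-TZVP is the value at M06-2X/def2-TZVP less 2.1 kcal/mol; 0.9 kcal/mol is the margin, as far as that span reaches from the median; the margin tells how well the one level can stand in for the other in this class, not how accurate either is. Applied to this step, the rule turns -41.2 kcal/mol into -43.3 kcal/mol (less 2.1 kcal/mol); at ωB97M-V/def2-TZVP the calculation gives -42.7 kcal/mol, 0.6 kcal/mol away, inside the margin.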